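Start with what is drawn. The nitrone `C=CC[N+:1](=[CH2:3])[O-:8]` has a bare methylene end, C3, doubly bonded to the positively charged N1. N1 also carries the negatively charged O8 and an allyl group. The alkene partner `[CH2:4]=[CH:9]C(N)=O` has an unsubstituted end, C4, and a carbon C9 that bears the primary amide group. In the product `C=CC[N:1]1[CH2:3][CH2:4][C@@H:9](C(N)=O)[O:8]1` two new bonds appear: C3-C4 forms and O8-C9 forms. C3-N1 drops to a single bond and C4-C9 drops to a single bond. The reacting atoms make a ring of five atoms at the transition state, in the exo arrangement, with the amide carbonyl turned s-cis to the reacting C4-C9 double bond, and the amide ends up on the ring carbon next to oxygen.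

How high is the climb? The forecaster reasoned that the amide-bearing alkene would take a nucleophile at its free end, and it mistook the nitrone carbon for the more nucleophilic end of the dipole, which in a nitrone is the oxygen. It reasoned that the open methylene end would leave the approach unhindered and that the allyl group would be a spectator. The forecaster judged the amide a middling acceptor, so it expected a middling barrier. For the reaction energy the forecaster argued that two pi bonds would be traded for two sigma bonds in an easy ring, and that the loss of the nitrone's charge separation should help as well.

A word on conventions: unless something else is named, an energy here is an electronic energy at ωB97M-V/def2-TZVP on geometries from B3LYP-D3(BJ)/def2-SVP in the gas phase, and a barrier is counted from the separated molecules. For this saddle point the calculation finds a barrier of 6.7 kcal/mol in electronic energy above the separated molecules at ωB97M-V/def2-TZVP//B3LYP-D3(BJ)/def2-SVP in the gas phase. The blind forecast of 11.0 kcal/mol for the barrier in electronic energy above the separated molecules at ωB97M-V/def2-TZVP//B3LYP-D3(BJ)/def2-SVP in the gas phase lies 4.3 kcal/mol over the calculated value. On the energy released, the blind forecast of -36.0 kcal/mol for the reaction energy in electronic energy between the separate, relaxed molecules of the two sides at ωB97M-V/def2-TZVP//B3LYP-D3(BJ)/def2-SVP in the gas phase lies 2.8 kcal/mol over the calculated value.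

That barrier has a second reading. The two partners can settle into a complex on the way in, and the same saddle point then shows a barrier of 14.7 kcal/mol in electronic energy above the complex of the two partners at ωB97M-V/def2-TZVP//B3LYP-D3(BJ)/def2-SVP in the gas phase. At the geometry's own level, counted from the complex of the two partners the barrier in electronic energy at B3LYP-D3(BJ)/def2-SVP in the gas phase is 10.2 kcal/mol higher than counted from the separated molecules. Keep basis-set superposition in mind: with a double-zeta basis, partners that sit close use each other's basis functions, so the complex and the saddle point both come out a few kcal/mol too low relative to the separated molecules.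

Next, the method. With the saddle point and the minima on both sides kept as optimised at B3LYP-D3(BJ)/def2-SVP, the barrier in electronic energy above the separated molecules in the gas phase comes to 0.7 kcal/mol at B3LYP-D3(BJ)/def2-SVP, 5.1 kcal/mol at M06-2X/6-311+G(d,p), 2.1 kcal/mol at M06-2X/6-31G(d), 7.2 kcal/mol at M06-2X/def2-TZVP and 6.7 kcal/mol at ωB97M-V/def2-TZVP. Taking the triple-zeta variant of the second functional as one case, set against B3LYP-D3(BJ)/def2-SVP, M06-2X/def2-TZVP//B3LYP-D3(BJ)/def2-SVP raises the barrier, counted from the separated molecules, by 6.5 kcal/mol, both in electronic energy in the gas phase.

Last, the surroundings, treated as a continuum. For the polar medium, going from the gas phase to the SMD (solvation model based on density) continuum model of acetonitrile at B3LYP-D3(BJ)/def2-SVP, in electronic energy, raises the barrier, counted from the separated molecules, by 3.1 kcal/mol. For the aromatic one, going from the gas phase to the SMD (solvation model based on density) continuum model of toluene at B3LYP-D3(BJ)/def2-SVP, in electronic energy, raises the barrier, counted from the separated molecules, by 1.8 kcal/mol.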